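Exam question: when the substrate and the cyclohexyl radical combine as drawn in `COc1c(OC)cc([C:9](=[CH2:7])c2ccc(C(F)(F)F)cc2)c(-c2ccccc2)c1OC.C1CCC[CH:8]C1>>c1(OC)c(OC)cc(c(-c2ccccc2)c1OC)[C:9]([CH2:7][CH:8]1CCCCC1)c1ccc(cc1)C(F)(F)F`, which bonds change, how long are they at the transition state, and how large is the barrier?

Answer: C7-C8 has to form, and C7-C9 turns into a single bond; no bond breaks as drawn. In kind, the step is an attack of a carbon radical at the methylene end of a vinyl arene.

Next come the groups on the reacting atoms. C7 is the terminal carbon of the double bond and bears two hydrogens. Its neighbour C9 bears two aryl rings: one is a phenyl ring with the trifluoromethyl group para to C9, and the other carries three methoxy groups and, on the ring carbon next to the one joined to C9, a phenyl group. The cyclohexyl radical has a six-membered ring. C8 is its radical carbon and bears one hydrogen. In the product C8 is bonded to C7, and the unpaired electron sits on C9, whose three neighbours are C7 and the two aryl rings.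

How close do C7 and C8 come at the saddle point, and how long is C7-C9 there? The substrate has C7-C9 at 1.33 Å at the reactant end. The transition state has C7-C8 at 2.39 Å at the saddle and a C7-C9 distance of 1.35 Å at the transition state. The product has C7-C8 of length 1.55 Å at the path's product end and a C7-C9 distance of 1.50 Å in the path's last minimum.

Two questions remain: what is the barrier, and where does the step finish? For the energies, counting starts at the complex of the two partners, with gas-phase free energy (low modes treated after Grimme, at 298 K and 1 atm). Both energies and geometries stem from a neural network potential, OrbMol v2. This addition has a barrier of 5.6 kcal/mol. For the step as a whole, the calculation finds a -28.4 kcal/mol reaction energy from one end of the path to the other. Just one starting arrangement and conformer of the partners was followed. The potential approximates ωB97M-V/def2-TZVPD.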